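In `c1ccc([N-:7][N+:5]#[CH:6])cc1.CCO[C:4]#[CH:2]>>CCO[c:4]1[n:7](-c2ccccc2)[n:5][cH:6][cH:2]1`, a phenyl ring stands on N7, which carries the formal negative charge and is bonded to N5, the formally positive nitrogen. C6 sits on the other side of N5 and bears one hydrogen. In the alkyne, the ethoxy group stands on C4, and C2 bears one hydrogen.

As drawn, from left to right, this step is a 1,3-dipolar cycloaddition of a nitrile imine to an alkyne.

Which bonds are made? C6-C2 and N7-C4 are the new bonds, and they close the five-membered ring of the product `CCO[c:4]1[cH:2][cH:6][n:5][n:7]1-c1ccccc1`, which holds N5 and N7 side by side.

How hard should the step be? The forecaster reasoned that the ethoxy group would raise the occupied orbital of the alkyne and make it a good partner for the empty orbital of the dipole. Bending the alkyne and the dipole should cost some deformation energy. Even so, the step should be fairly easy.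

How much energy should it release? The forecaster argued that two pi bonds would be traded for two sigma bonds. The new ring, with the ethoxy group conjugated into it, should add to that gain. The reaction energy should therefore be strongly negative.

What does the calculation say about the climb? For all that comes next, unless something else is named, barriers are counted from the separated molecules and given in electronic energy, in the gas phase, at ωB97M-V/def2-TZVP//B3LYP-D3(BJ)/def2-SVP. The calculation finds a barrier of 8.2 kcal/mol at ωB97M-V/def2-TZVP//B3LYP-D3(BJ)/def2-SVP in the gas phase, in electronic energy, above the separated molecules. The blind forecast of 12.0 kcal/mol for the barrier in electronic energy above the separated molecules at ωB97M-V/def2-TZVP//B3LYP-D3(BJ)/def2-SVP in the gas phase lies 3.8 kcal/mol over the calculated value.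

From where is that climb counted? The two molecules also form a complex at the reactant end of the path, and that minimum is a second place to start. Measured from it, the same saddle point has a barrier of 12.8 kcal/mol at ωB97M-V/def2-TZVP//B3LYP-D3(BJ)/def2-SVP in the gas phase, in electronic energy, above the complex of the two partners. The two starting points can also be set side by side at the level that gave the geometries. Counted from the complex of the two partners the barrier in electronic energy at B3LYP-D3(BJ)/def2-SVP in the gas phase is 5.9 kcal/mol higher than counted from the separated molecules. One caution: in a basis of this size each partner borrows the other's basis functions once the two are close, which lowers the complex and the transition state by a few kcal/mol against the separated molecules (basis-set superposition).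

What happens when the method changes and the structures stay? Keeping the structures of the saddle point and of the minima on both sides as B3LYP-D3(BJ)/def2-SVP gave them, the barrier in electronic energy above the separated molecules in the gas phase is 4.4 kcal/mol at B3LYP-D3(BJ)/def2-SVP, 2.6 kcal/mol at B3LYP-D3(BJ)/6-31G(d), 9.9 kcal/mol at ωB97X-D/def2-TZVP and 8.2 kcal/mol at ωB97M-V/def2-TZVP. With B3LYP-D3(BJ)/def2-SVP as the reference, B3LYP-D3(BJ)/6-31G(d)//B3LYP-D3(BJ)/def2-SVP gives a barrier, counted from the separated molecules, that is 1.8 kcal/mol lower, in electronic energy in the gas phase. In the same comparison, with B3LYP-D3(BJ)/def2-SVP as the reference, ωB97X-D/def2-TZVP//B3LYP-D3(BJ)/def2-SVP gives a barrier, counted from the separated molecules, that is 5.5 kcal/mol higher, in electronic energy in the gas phase.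

What does a surrounding medium do to the climb? At B3LYP-D3(BJ)/def2-SVP, in electronic energy, a conductor-like polarizable continuum model of acetonitrile in place of the gas phase raises the barrier, counted from the separated molecules, by 2.0 kcal/mol, and at B3LYP-D3(BJ)/def2-SVP, in electronic energy, the SMD (solvation model based on density) continuum model of acetonitrile in place of the gas phase raises the barrier, counted from the separated molecules, by 1.4 kcal/mol. Beside these, at B3LYP-D3(BJ)/def2-SVP, in electronic energy, a conductor-like polarizable continuum model of toluene in place of the gas phase raises the barrier, counted from the separated molecules, by 1.2 kcal/mol, and at B3LYP-D3(BJ)/def2-SVP, in electronic energy, the SMD (solvation model based on density) continuum model of toluene in place of the gas phase moves the barrier, counted from the separated molecules, by 0.9 kcal/mol: the two values count as about the same.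

Where does the step lead? The path ends with a -111.9 kcal/mol reaction energy at ωB97M-V/def2-TZVP//B3LYP-D3(BJ)/def2-SVP in the gas phase, in electronic energy, between the minima at the two ends of the path. The geometry's own method gives a -108.0 kcal/mol reaction energy at B3LYP-D3(BJ)/def2-SVP in the gas phase, in electronic energy, between the minima at the two ends of the path. The two sides as free molecules show a -117.5 kcal/mol reaction energy at ωB97M-V/def2-TZVP//B3LYP-D3(BJ)/def2-SVP in the gas phase, in electronic energy, between the separate, relaxed molecules of the two sides. The blind forecast of -75.0 kcal/mol for the reaction energy in electronic energy between the separate, relaxed molecules of the two sides at ωB97M-V/def2-TZVP//B3LYP-D3(BJ)/def2-SVP in the gas phase lies 42.5 kcal/mol over the calculated value.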